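What can you say about this barrier before anything is computed for this molecule? Start with the drawings, and let them tell you what has to happen.

The reactant is `CN1C[C@H]1C#N`, with labels `CN1C[C@H:3]1[C:6]#[N:1]`. You see a ring of three atoms: a nitrogen that carries a methyl group, a methylene carbon, and the stereocentre C3. On C3 hangs a cyano group, bound through its carbon C6, and C6 is triply bonded to N1. Now look at the product, `CN1C[C@H:3]1[N+:1]#[C-:6]`. The small ring is still there, and the methyl group still sits on the ring nitrogen. What has changed? The two-atom unit has turned round. C3 now holds N1, which bears a formal positive charge, and C6 stands at the outer end with a formal negative charge. The nitrile has become an isonitrile.

Which bonds does that take? Only two. C3-C6 breaks, and C3-N1 forms. The triple bond between C6 and N1 is drawn triple on both sides. At the transition state the reacting atoms C3, C6 and N1 form a ring of three atoms. Where along the path does that point lie? In the calculation, the saddle point is central.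

How high is the climb? One convention before the numbers: energies are given in electronic energy at ωB97M-V/def2-TZVP//B3LYP-D3(BJ)/def2-SVP in the gas phase, unless something else is named, and a barrier is counted from the minimum at the reactant end of the path. For this molecule the calculation finds a barrier of 57.9 kcal/mol in electronic energy above the minimum at the reactant end of the path at ωB97M-V/def2-TZVP//B3LYP-D3(BJ)/def2-SVP in the gas phase. The isonitrile end of the path comes out with a reaction energy of 19.1 kcal/mol in electronic energy between the minima at the two ends of the path at ωB97M-V/def2-TZVP//B3LYP-D3(BJ)/def2-SVP in the gas phase.

Now go back to the opening question. You have no computer, but you know other reactions with the same two bond changes. Which ones count as relatives?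

What makes these reactions one class: C3-N1 forms, and C3-C6 breaks; one reactant molecule; the data set of Grambow, Pattanaik and Green, computed anew at B3LYP-D3(BJ)/def2-SVP. Nothing else is shared by rule. The numbers of the class are counted over 49 of the reactions of this class from the data set of Grambow, Pattanaik and Green that we have computed anew, drawn by lot, each with a path of our own that joins its two ends.

What do their barriers look like? The middle of the distribution is a median barrier of the class of 58.4 kcal/mol in electronic energy above the minimum at the reactant end of the path. How wide is the spread around it? The count over the set gives a 10th-percentile barrier of the class of 50.4 kcal/mol and a 90th-percentile barrier of the class of 62.9 kcal/mol.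

How does the card do when it is asked about our molecule? Here the class card's estimate of 58.4 kcal/mol for the barrier in electronic energy above the minimum at the reactant end of the path at ωB97M-V/def2-TZVP//B3LYP-D3(BJ)/def2-SVP in the gas phase, made without this reaction, came out 0.5 kcal/mol too high. How well does such a procedure work across the set? Its record is a mean absolute error of 6.3 kcal/mol for the card's own estimate of the barrier in electronic energy (the median of the other members), each member left out in turn.

The same game can be played with the geometry of the saddle point. Where do the two bonds stand among the relatives? For the breaking bond you find a median C3-C6 length of 1.80 Å at the transition states of the class and a 90th-percentile C3-C6 length of 2.01 Å, and for the forming bond a 10th-percentile C3-N1 length of 1.74 Å. Asked about the forming bond of our molecule, the class card's estimate of 1.85 Å for C3-N1 at the transition state, made without this reaction, came out 0.01 Å too long. For the breaking bond, the class card's estimate of 1.80 Å for C3-C6 at the transition state, made without this reaction, came out 0.06 Å too long. The optimised saddle point of this reaction itself has 1.84 Å for C3-N1 and 1.74 Å for C3-C6 at the transition state.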